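I begin with the drawing: `C/[N+:8]([CH2-:6])=[CH:9]\C.CC(C)[C:1]#[CH:5]>>CC(C)[C:1]1=[CH:5][C@@H:9](C)[N:8](C)[CH2:6]1`. C9 carries a methyl group and a hydrogen. C6 is a methylene end with the negative charge. N8 carries a methyl group and the positive charge. C1 carries an isopropyl group. C5 carries a hydrogen.

As drawn, from left to right, this step is a 1,3-dipolar cycloaddition of an azomethine ylide to an alkyne.

Partner A is `[CH2-:6]/[N+:8](C)=[CH:9]/C`, which bears C6, N8 and C9, and partner B is `[CH:5]#[C:1]C(C)C`, which bears C1 and C5.

I read the changes off the two sides. C9-C5 forms. C6-C1 forms. C9-N8 is drawn double on the left and single on the right. C5-C1 is drawn triple on the left and double on the right. The product is a ring of five atoms with one nitrogen in it.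

I now take up the reasoning of a forecaster who saw only these structures, and I note what it expected. The forecaster reasoned that C6 would be the more nucleophilic end of partner A. It reasoned that the frontier orbitals would favour pairing C6 with C5, and it concluded that the drawn pairing should give two quite unequal bonds. The forecaster expected C6 to lead the approach, and it expected C9 to lag. It concluded that C6-C1 should be further along than C9-C5 at the transition state. The forecaster guessed a separate length for each forming bond, with C6-C1 the shorter. The forecaster judged the alkyne a poor partner, and it reasoned that the mismatched pairing should raise the barrier. It reasoned as well that the binding in the complex would have to be given back.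

I go to the saddle point. The optimised structure has C9-C5 at 2.54 Å and C6-C1 at 2.59 Å at the transition state. The forecast of 2.55 Å for C9-C5 proved 0.01 Å too long, which counts as a hit. Then the other new bond: the forecast of 2.25 Å for C6-C1 proved 0.34 Å too short.

How far has each bond come? One convention comes in here: by bond order is meant the Wiberg bond order in the IAO basis, by charge the IAO charge, at B3LYP-D3(BJ)/def2-SVP. I read a C9-C5 bond order of 0.17 at the transition state and a C6-C1 bond order of 0.17. On average the two forming bonds stand at 16% of their change in bond order. I place the saddle point on the path: the transition state is early. Along the path C9-C5 and C6-C1 change together. The blind forecast that C6-C1 would be further along than C9-C5 at the transition state does not hold: C6-C1 and C9-C5 are about equally far along at the transition state.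

Now I need energies. The level is ωB97M-V/def2-TZVP//B3LYP-D3(BJ)/def2-SVP in the gas phase, the energies are given in electronic energy and a barrier is counted from the complex of the two partners, unless something else is named. What does it cost to bend each partner into shape? The electronic distortion energy of partner A at B3LYP-D3(BJ)/def2-SVP in the gas phase, 3.4 kcal/mol, is smaller than that of partner B, 5.0 kcal/mol. And the contact between the bent partners? The calculation gives an electronic interaction energy of -11.7 kcal/mol between the two distorted partners at the transition state at B3LYP-D3(BJ)/def2-SVP in the gas phase.

How high is the barrier? The step costs a 3.1 kcal/mol barrier in electronic energy above the complex of the two partners at ωB97M-V/def2-TZVP//B3LYP-D3(BJ)/def2-SVP in the gas phase. The blind forecast of 17.5 kcal/mol for the barrier in electronic energy above the complex of the two partners at ωB97M-V/def2-TZVP//B3LYP-D3(BJ)/def2-SVP in the gas phase proved 14.4 kcal/mol too high.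

Where does the step end? The closed ring lies at the end of a reaction energy that comes to -82.6 kcal/mol in electronic energy between the minima at the two ends of the path at ωB97M-V/def2-TZVP//B3LYP-D3(BJ)/def2-SVP in the gas phase.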